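Take `COc1ccc([C:8]2=[C:4](C(F)(F)F)[CH2:3][C:9](=[O:2])[CH2:1]2)cc1>>COc1ccc([C:8]([C:4](C(F)(F)F)=[CH2:3])=[CH2:1])cc1.[C-:9]#[O+:2]`: C3-C9 breaks, C1-C9 breaks, and no new link forms between two separate atoms. The starting material is a ketone built on a five-membered ring, `COc1ccc([C:8]2=[C:4](C(F)(F)F)[CH2:3][C:9](=[O:2])[CH2:1]2)cc1`. Walk round that ring: C9 carries the carbonyl oxygen O2, C9 is joined on one side to the methylene carbon C3 and on the other to the methylene carbon C1, C3 is joined to C4, C1 is joined to C8, and C4 and C8 share the ring double bond. C8 carries an aryl ring with a methoxy group in the para position, and C4 carries the trifluoromethyl group.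

The carbonyl carbon C9 stands between the two methylene groups. With C3-C9 and C1-C9 broken, C9 has no link left to the other ring atoms and departs with O2 as carbon monoxide, `[C-:9]#[O+:2]`. C9-O2 is drawn double in the ketone and triple in carbon monoxide. The four carbons left behind, C3, C4, C8 and C1, form an open chain, and their bonding has to be rearranged. C3-C4 rises to a double bond. C8-C1 rises to a double bond. C4-C8 drops to a single bond. The organic product is the open diene `[CH2:1]=[C:8]([C:4](=[CH2:3])C(F)(F)F)c1ccc(OC)cc1`, with methylene ends at C3 and C1. C8 and C4 keep their substituents, C1 and C3 each keep their two hydrogens, and no hydrogen moves. For someone planning a synthesis, the ring goes in and a diene with the aryl ring and the trifluoromethyl group on neighbouring inner carbons comes out. How high is the barrier for pulling C9 and O2 out of this ring?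

Energies are electronic, at B3LYP-D3(BJ)/def2-SVP; the barrier is counted from the minimum at the reactant end of the path; each number in a solvent rests on single points at the gas-phase geometries and is set against the gas phase; 0.5 kcal/mol or less counts as about the same. The calculation assigns the loss of carbon monoxide a barrier of 56.3 kcal/mol in the gas phase. With the conductor-like model, acetonitrile raises the barrier by 2.1 kcal/mol; toluene raises it by 1.2 kcal/mol. With SMD, acetonitrile raises the barrier by 4.2 kcal/mol; toluene raises it by 3.5 kcal/mol. The two continuum models part most for toluene: SMD gives a barrier 2.3 kcal/mol higher than the conductor-like model. By charge is meant the IAO charge. The labelled atoms are the ring carbons C1, C3, C4, C8 and C9 and the carbonyl oxygen O2: C3-C9 and C1-C9 break, C3-C4 rises to a double bond, C8-C1 rises to a double bond, C4-C8 drops to a single bond, and C9-O2 is drawn double in the ketone and triple in carbon monoxide. At the transition state the labelled atoms bear 0.43 e less charge, signs aside, than at the reactant end of the path. Take 100 steps computed alike whose labelled atoms bear over 0.10 e less charge, signs aside, at the transition state: acetonitrile in the conductor-like model lowers the barrier in 31 of them, leaves it about the same in 36 and raises it in 33; this step is among the 33 with the higher barrier; in SMD acetonitrile raises this step's barrier.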